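`F[B-:8](F)([CH2:6][CH:2]=[CH2:5])[N+:9](Cc1ccncc1)=[CH2:1]`

C5-C1 has to be made and C6-B8 has to be broken, and this is the reaction that asks for it: `F[B-:8](F)([CH2:6][CH:2]=[CH2:5])[N+:9](Cc1ccncc1)=[CH2:1]>>F[B:8](F)[N:9](Cc1ccncc1)[CH2:1][CH2:5][CH:2]=[CH2:6]`. The step drawn here, read from left to right, is a transfer of the allyl group from boron to the imine carbon within the adduct of an allylborane with an imine, over a ring of six, giving an aminoborane.

Start on the left of the arrow. B8 carries two fluorines, the allyl group through its carbon C6, and N9, and it bears the formal negative charge. N9 bears the formal positive charge. It is double-bonded to C1, a methylene end, and it also holds a methylene group that leads to a pyridine ring. That ring stays the same on both sides of the arrow. In the allyl group, C6 is joined to C2, and C2 is double-bonded to C5, the other methylene end. B8 and N9 tie the two double bonds into one chain: C1, N9, B8, C6, C2, C5. Join C5 to C1 and that chain closes into a ring of six.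

On the right of the arrow, C5 is bonded to C1, and the allyl group hangs on what was the imine carbon through C5. The drawn double bonds have moved: N9-C1 drops to a single bond, C5-C2 drops to a single bond, and C2-C6 rises to a double bond, so C6 is now the free methylene end. B8 keeps its two fluorines and N9, and the formal charges are gone.

The drawing says what changes, and the calculation has to say the rest. Here the level is B3LYP-D3(BJ)/def2-SVP in the gas phase, energies are told in electronic energy and a barrier is measured from the minimum at the reactant end of the path, save where something else is named. Charges are IAO charges and bond orders are Wiberg bond orders in the IAO basis.

The atoms to watch on the way are C5 and C1, and C6 and B8. 24% into the stretch of the path in which the bonds change, the electronic energy at B3LYP-D3(BJ)/def2-SVP in the gas phase stands at 3.9 kcal/mol above the minimum at the reactant end of the path; C5-C1 is 2.36 Å long (bond order 0.23), C6-B8 is 1.70 Å long (0.74).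

Where does the transition state lie? The transition state comes at 39% of the stretch of the path in which the bonds change. At that point the ring of C1, N9, B8, C6, C2 and C5 is a chair.

How far have the bond changes come there? Judged by how far the bond changes have come at the transition state, 34% on average (under 40% early, over 60% late), the transition state is early; the per cent of the stretch says where it lies on the way, which is another measure.

How high is the transition state? The calculation gives a 5.2 kcal/mol barrier at B3LYP-D3(BJ)/def2-SVP in the gas phase, in electronic energy, above the minimum at the reactant end of the path. Beside it stands a 9.0 kcal/mol barrier at ωB97M-V/def2-TZVP//B3LYP-D3(BJ)/def2-SVP in the gas phase, in electronic energy, above the minimum at the reactant end of the path. Along the path the bonds change in one stage.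

Then comes the point to read for C5-C1 and C6-B8. 76% into the stretch of the path in which the bonds change, the electronic energy at B3LYP-D3(BJ)/def2-SVP in the gas phase stands at 12.6 kcal/mol below the minimum at the reactant end of the path; C5-C1 is 1.60 Å long (bond order 0.93), C6-B8 is 2.20 Å long (0.19).

The path goes on beyond the point at 76% of that stretch: the energy there is still 12.8 kcal/mol above the minimum at the product end of the path. For the whole step the calculation finds a reaction energy of -25.4 kcal/mol at B3LYP-D3(BJ)/def2-SVP in the gas phase, in electronic energy, between the minima at the two ends of the path.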